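`C[N@@+:3](c1cccc(C#N)c1)([CH2:1][C:5]#[CH:9])[O-:2]`

C9-O2 has to be made and C1-N3 has to be broken to get through `C[N@@+:3](c1cccc(C#N)c1)([CH2:1][C:5]#[CH:9])[O-:2]>>C[N:3](c1cccc(C#N)c1)[O:2][CH:9]=[C:5]=[CH2:1]`. As drawn, from left to right, this step is a [2,3] shift of propargylamine N-oxides to O-allenyl hydroxylamines. The reactant is an amine oxide. N3 carries a formal positive charge and four groups: a methyl group, a phenyl ring with a cyano group meta to N3, the oxygen O2 with a formal negative charge, and the methylene carbon C1. C1 is joined to C5, and C5 is triple-bonded to C9, which bears one hydrogen, making the chain a terminal alkyne. Counted along the bonds, O2 and C9 are the two ends of the chain O2, N3, C1, C5, C9. C1-N3 breaks and C9-O2 forms. C5-C1 rises to a double bond, and C9-C5, a triple bond in the reactant, is a double bond in the product. The new feature of the product is an allene made of C9, C5 and C1, with oxygen on C9 and two hydrogens on C1. O2 now bears N3 and C9, and N3, now neutral, bears the methyl group, the aryl ring and O2. B3LYP-D3(BJ)/def2-SVP, gas phase, for energies, geometries and harmonic frequencies alike; in this class one molecule passes through the saddle point, and both barriers count from the reactant at its lowest located minimum. The zero-point energy is the vibrational energy left at absolute zero; the saddle point's share less the starting point's is added to the electronic barrier. This step has an electronic barrier of 12.6 kcal/mol; with zero-point energy it stands at 11.0 kcal/mol: a correction of -1.6 kcal/mol. -1.7 kcal/mol is the median correction over 36 of the class's steps, and -1.8 kcal/mol to -1.6 kcal/mol holds four in five of them; the step told here lies at the upper end of that range. The rule to carry over: electronic barrier less 1.7 kcal/mol gives the barrier with zero-point energy, within 0.1 kcal/mol for at least four in five counted steps. For this step the median correction gives 10.9 kcal/mol, the computed barrier 11.0 kcal/mol: a gap of 0.1 kcal/mol, inside the margin. With the geometries unchanged, a better level, ωB97M-V/def2-TZVP, gives this step an electronic barrier of 22.5 kcal/mol.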